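How high is the barrier of this step, and how far does the number differ from one level of theory to another?

Let us begin with the structures as drawn: `C1CC1/[CH:5]=[CH:6]/[CH:8]=[CH2:3].FC[CH:2]=[O:9]>>FC[C@@H:2]1[CH2:3][CH:8]=[CH:6][C@@H:5](C2CC2)[O:9]1`. In the first molecule a cyclopropyl group sits on C5, at one end of the chain C5, C6, C8, C3, and C3 at the other end is a bare methylene end. In the second molecule C2 carries the fluoromethyl group and is double-bonded to O9. Two bonds form, C3-C2 and C5-O9. C3-C8 and C6-C5 drop to single bonds, C8-C6 rises to a double bond, and C2-O9 drops to a single bond. The product holds a six-membered ring of O9, C2, C3, C8, C6 and C5, with the fluoromethyl group on C2 and the cyclopropyl group on C5.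

The step drawn here, read from left to right, is a hetero-Diels-Alder reaction of a diene with a heterodienophile.

At the saddle point the reacting atoms form a ring of six atoms, and the transition state is exo. That saddle point and the minima on both sides were optimised at B3LYP-D3(BJ)/def2-SVP, and every other level is a single point on those geometries. So two questions are open. What barrier does the geometry's own level give, and what does each of the other levels give?

The setting, unless another is named: electronic energy, B3LYP-D3(BJ)/def2-SVP, the gas phase, with a barrier measured from the separated molecules.

Here the calculation gives a 14.0 kcal/mol barrier at B3LYP-D3(BJ)/def2-SVP in the gas phase, in electronic energy, above the separated molecules. The first single point yields an 18.1 kcal/mol barrier at B3LYP-D3(BJ)/def2-TZVP//B3LYP-D3(BJ)/def2-SVP in the gas phase, in electronic energy, above the separated molecules. Two levels come next that share one functional and differ in basis set. The first of them yields a 19.3 kcal/mol barrier at ωB97X-D/6-311+G(d,p)//B3LYP-D3(BJ)/def2-SVP in the gas phase, in electronic energy, above the separated molecules. The second of them yields a 21.1 kcal/mol barrier at ωB97X-D/def2-TZVP//B3LYP-D3(BJ)/def2-SVP in the gas phase, in electronic energy, above the separated molecules. The remaining level brings a 20.0 kcal/mol barrier at M06-2X/def2-TZVP//B3LYP-D3(BJ)/def2-SVP in the gas phase, in electronic energy, above the separated molecules.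

Now the energy of the whole step: what separates the two starting molecules from the product? The calculation finds a reaction energy of -28.4 kcal/mol at B3LYP-D3(BJ)/def2-SVP in the gas phase, in electronic energy, between the separate, relaxed molecules of the two sides. The single points come in the same sequence, beginning with a reaction energy of -20.7 kcal/mol at B3LYP-D3(BJ)/def2-TZVP//B3LYP-D3(BJ)/def2-SVP in the gas phase, in electronic energy, between the separate, relaxed molecules of the two sides. Then comes a reaction energy of -28.6 kcal/mol at ωB97X-D/6-311+G(d,p)//B3LYP-D3(BJ)/def2-SVP in the gas phase, in electronic energy, between the separate, relaxed molecules of the two sides. After that stands a reaction energy of -27.3 kcal/mol at ωB97X-D/def2-TZVP//B3LYP-D3(BJ)/def2-SVP in the gas phase, in electronic energy, between the separate, relaxed molecules of the two sides. The remaining level brings a reaction energy of -29.5 kcal/mol at M06-2X/def2-TZVP//B3LYP-D3(BJ)/def2-SVP in the gas phase, in electronic energy, between the separate, relaxed molecules of the two sides.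

That leaves your second question: how far does each barrier stand from the one at the geometry's own level? Going from B3LYP-D3(BJ)/def2-SVP to B3LYP-D3(BJ)/def2-TZVP//B3LYP-D3(BJ)/def2-SVP, in electronic energy in the gas phase, raises the barrier, counted from the separated molecules, by 4.1 kcal/mol. For the next level, going from B3LYP-D3(BJ)/def2-SVP to ωB97X-D/6-311+G(d,p)//B3LYP-D3(BJ)/def2-SVP, in electronic energy in the gas phase, raises the barrier, counted from the separated molecules, by 5.3 kcal/mol. For the one after it, going from B3LYP-D3(BJ)/def2-SVP to ωB97X-D/def2-TZVP//B3LYP-D3(BJ)/def2-SVP, in electronic energy in the gas phase, raises the barrier, counted from the separated molecules, by 7.1 kcal/mol. Finally, going from B3LYP-D3(BJ)/def2-SVP to M06-2X/def2-TZVP//B3LYP-D3(BJ)/def2-SVP, in electronic energy in the gas phase, raises the barrier, counted from the separated molecules, by 6.0 kcal/mol.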